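`N1(CC(Oc2cc(C#N)c(cc2)F)C1)[C@H](c1nc2c(c([nH]1)=O)cn[n:1]2[CH:4]1[CH2:6][CH2:3][O:2][CH2:7][CH2:5]1)C`

Start with what sits beside the moving ring. C4 carries N1, a pyrazole nitrogen, and that pyrazole is fused to a pyrimidinone. From the pyrimidinone a carbon bearing a methyl group leads on to an azetidine nitrogen, and the azetidine holds an aryl ether whose benzene ring carries fluorine and a nitrile.

`N1(CC(Oc2cc(C#N)c(cc2)F)C1)[C@H](c1nc2c(c([nH]1)=O)cn[n:1]2[CH:4]1[CH2:6][CH2:3][O:2][CH2:7][CH2:5]1)C`

Now read the moving part: the atoms C5-C7-O2-C3-C6-C4 form a saturated ring, and C4 joins back to C5. What is this ring doing? The motion is a tetrahydropyran ring passing out of its chair. You will find O2 across the ring from C4, while the methylene carbons C5 and C6 flank C4 directly. Structures and energies are those of the neural network potential OrbMol v2. Before you see any result, listen to what a forecaster made of the drawing alone.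

The forecaster saw a saturated cyclic ether and judged the cost to be mostly intrinsic, as leaving the chair eclipsed bonds around the ring. O2 carried no hydrogens, which in its view removed some eclipsing and some cross-ring contacts, yet its shorter carbon-oxygen bonds tightened the ring and made the twist form a little less comfortable. It therefore started from the values of the parent ether and cyclohexane. N1 was attached through an aromatic ring and could stay pseudo-equatorial in the twist form, so it foresaw no severe axial penalty. The neighbouring ring nitrogen and the fused ring carbon might still brush the hydrogens on C5 and C6 as the torsions changed, and it added a small penalty for that. The aryl ether, azetidine and pyrimidinone lay remote, and it took them as passive.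

Now turn to the calculation. Where does the ring begin? The chair is the one in which N1 on C4 is equatorial. Where does it go? The two minima are a chair and a twist-boat. In the chair the ring's puckering amplitude is 0.57 Å, at the transition state 0.59 Å, in the twist-boat 0.77 Å. And what does the journey cost you? Values are gas-phase electronic energy, counted from the starting minimum. The ring pays a barrier of 8.3 kcal/mol. The path was followed from one initial conformer. On the barrier the forecaster said 10.8 kcal/mol, which is 2.5 kcal/mol too high. The step ends 2.7 kcal/mol above its start. On end minus start the forecaster gave 6.0 kcal/mol, which is 3.3 kcal/mol too high. The potential imitates ωB97M-V with def2-TZVPD. The twist-boat faces a barrier of 5.6 kcal/mol for the way back. Has the ring finished its journey here? This is the first leg of a ring inversion; the way on to the other chair was not computed.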